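The forecaster thought of charge on first sight of the structures. The reaction as drawn is `N1(Cc2oc(C[N:7](CCN3C(=C(C#N)C#N)N(c4ccc(cc4)C)CC3)CCC[CH2:8][Br:6])cc2)CCCCC1>>C(C[N+:7]1(CCC[CH2:8]1)Cc1ccc(CN2CCCCC2)o1)N1C(N(c2ccc(cc2)C)CC1)=C(C#N)C#N.[Br-:6]`. This is a cyclisation in which an amine displaces bromide from its own chain. In the reactant N7 bears three carbon arms: a four-carbon chain that ends in C8 and Br6, a methylene group on a furan ring, and a two-carbon link to a ring nitrogen. The bond N7-C8 forms and C8-Br6 breaks. The product holds a five-membered ring around a positively charged nitrogen, next to a bromide anion.

The forecaster reasoned that a neutral molecule would give a cation and an anion here. It reasoned that in the gas phase only the attraction between bromide and the nascent ammonium centre would pay for this separation. That cost should weigh on the barrier and should place the transition state late. The carbon-bromine bond would then be strongly stretched, and the new bond should be fairly short. The forecaster thought the tether would prevent a collinear approach at a small cost in energy. The forecaster judged N7 a fairly nucleophilic amine, C8 an unhindered primary carbon and bromide a good leaving group. The forecaster assumed that the distant dicyanovinyl unit could offer the departing bromide some electrostatic help. It expected no large effect from this.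

The energies and geometries stem from OrbMol v2, which is a neural network potential. Throughout, the measure is gas-phase electronic energy, from the starting minimum. The ring closure faces a 24.3 kcal/mol barrier. The blind forecast of 25.0 kcal/mol for the barrier ended up 0.7 kcal/mol too high. For the energy balance of the step, the computation returns a 5.7 kcal/mol reaction energy from one end of the path to the other, where the products lie together as an ion pair. Wiberg bond orders were taken from GFN2-xTB. The two changing bonds carry a bond order of 0.58 for C8-Br6 in the transition state and a bond order of 0.30 for N7-C8. By these bond orders, the transition state lies earlier than the forecaster expected. For the bond to bromine, the optimised structures give a C8-Br6 separation of 1.95 Å at the reactant end of the path and C8-Br6 at 2.45 Å at the saddle point. The guess of 2.50 Å for C8-Br6 came out 0.05 Å too long. The new bond appears with an N7-C8 separation of 1.52 Å at the product end of the path and N7-C8 at 2.06 Å in the transition structure. The forecast of 2.03 Å for N7-C8 lay 0.03 Å too short. The path began from a single initial conformer. The potential imitates ωB97M-V with def2-TZVPD. The uphill reaction energy belongs to the gas phase. A polar solvent stabilises the ammonium and bromide ions, and there such a ring closure runs downhill.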